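The forecaster could see the two drawn structures, the list of bonds that change, the chair shape asked about and the method to be used; no energy, length or bond order was available to it. The reactant `C[Si](C)(C)/[CH:5]=[CH:6]/[CH2:9][O:1][CH:8]=[CH2:2]` carries a vinyl group on O1 and, on the other side of the oxygen, a three-carbon chain C9, C6, C5 that ends in a trimethylsilyl group on C5. In the product `C[Si](C)(C)[C@@H:5]([CH2:2][CH:8]=[O:1])[CH:6]=[CH2:9]` the oxygen belongs to an aldehyde and C5 holds four single bonds. Reading one structure against the other, C2-C5 forms and O1-C9 breaks. C8-O1 rises to a double bond, and C9-C6 rises to a double bond. C2-C8 drops to a single bond, and C6-C5 drops to a single bond. The six reacting atoms O1, C8, C2, C5, C6 and C9 close a ring at the transition state, and that ring is a chair.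

The forecaster reasoned that the silyl group on C5 would act in two opposing ways. It thought that a carbon bearing so large a group should accept a new bond less readily, so that the forming bond should stay somewhat long. It also thought that silicon could support positive character arising in the three-carbon fragment as the carbon-oxygen bond stretches, which should bring the barrier down slightly. The forecaster expected the two effects to cancel almost completely, so that the barrier should lie close to that of the unsubstituted parent. For the geometry, the forecaster expected the breaking bond to be stretched only somewhat beyond its resting length, while the forming bond was expected to remain long. The forecaster judged that both partial bonds would be roughly midway in their evolution and that the energy released on making the carbonyl group would be moderate, so that the transition state should be central.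

The geometry comes next. The calculation gives O1-C9, starting from O1-C9 at 1.42 Å at the reactant end of the path, and C2-C5, ending with C2-C5 at 1.54 Å at the product end of the path. At the saddle point the calculation gives C2-C5 at 2.37 Å and O1-C9 at 1.94 Å at the transition state, with a single imaginary frequency of 425i cm-1. For the electronic side, bond orders are Wiberg bond orders in the IAO basis and charges are IAO charges, at B3LYP-D3(BJ)/def2-SVP. On that scale the calculation gives a bond order of 0.31 for C2-C5 at the transition state and a bond order of 0.42 for O1-C9. Expressed as progress, the two forming and breaking bonds have made 43% of their change in bond order on average. According to the calculation, the path runs in one stage.

The height of the saddle point is the remaining question. As to convention, what follows is electronic energy at ωB97M-V/def2-TZVP on geometries from B3LYP-D3(BJ)/def2-SVP in the gas phase wherever nothing else is named, with each barrier counted from the reactant at its lowest located minimum. The calculation gives a 32.7 kcal/mol barrier in electronic energy above the reactant at its lowest located minimum at ωB97M-V/def2-TZVP//B3LYP-D3(BJ)/def2-SVP in the gas phase. For the whole step it gives a reaction energy of -16.2 kcal/mol in electronic energy between the separate, relaxed molecules of the two sides at ωB97M-V/def2-TZVP//B3LYP-D3(BJ)/def2-SVP in the gas phase.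

The verdicts can now be taken one guess at a time. On the forming bond, the blind forecast of 2.35 Å for C2-C5 at the transition state came out 0.02 Å too short, which counts as a hit. On the breaking bond, the forecast of 1.95 Å for O1-C9 came out 0.01 Å too long, which counts as a hit. On the place of the saddle point along the path, the blind forecast that the transition state would be central holds: the saddle point is central. On the height, the blind forecast of 28.0 kcal/mol for the barrier in electronic energy above the reactant at its lowest located minimum at ωB97M-V/def2-TZVP//B3LYP-D3(BJ)/def2-SVP in the gas phase came out 4.7 kcal/mol too low.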